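`CC[C:5]#[N+:1][CH-:10][C:2]1=[C:8]([CH3:7])CCCC1>>CC/[CH:5]=[N:1]/[CH:10]=[C:2]1/CCCC[C:8]1=[CH2:7]`

`FC(F)(F)[C:5]#[N+:1][CH-:10][C:2]1=[C:8]([CH3:7])CCCC1>>FC(F)(F)/[CH:5]=[N:1]/[CH:10]=[C:2]1/CCCC[C:8]1=[CH2:7]`

Taken from left to right as drawn, each of the two reactions is a [1,6] shift of hydrogen from a methyl group, cis to the dipole on the far carbon of the vinyl group, to the nitrile carbon of a C-vinyl nitrile ylide, giving a 2-azatriene.

Same in both reactions: a six-membered carbon ring whose two neighbouring atoms carry everything that reacts. On the left-hand side of the ethyl member and of the trifluoromethyl member, ring atom C2 bears C10, and ring atom C8 bears the methyl carbon C7, which holds H7. C10 is joined through N1 to C5, with a formal plus charge on N1 and a formal minus charge on C10. The right-hand side is an uncharged chain, and C7 is a methylene end there. The right-hand side has the C5-H7 bond, which forms; the C7-H7 bond breaks. C7-C8 rises to a double bond, C2-C10 rises to a double bond, and C8-C2 drops to a single bond. The carbon-nitrogen link at C5 is drawn triple on the left and double on the right. The one group that differs is ethyl in the ethyl member and trifluoromethyl in the trifluoromethyl member. On each side it sits directly on C5, an atom whose bonds change, at the end of the chain beyond C10 and N1.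

The reaction energies compared are electronic ones, from the single level B3LYP-D3(BJ)/def2-SVP; for both members the reaction energy is taken between the reactant and the product, each at its lowest located minimum, right-hand side less left-hand side; a difference of 1.0 kcal/mol or less is too close to call; above that, the lower reaction energy is the more negative or less positive one; in the solvent model no structure is relaxed again: reactants and products stand as optimised in the gas phase.

The ethyl member's reaction energy in the gas phase amounts to -20.6 kcal/mol, the trifluoromethyl member's to -19.6 kcal/mol; with a difference of 1.0 kcal/mol no lower member is named.

For the reaction energy in a conductor-like polarizable continuum model of acetonitrile the calculation returns -21.1 kcal/mol for the ethyl member and -19.6 kcal/mol for the trifluoromethyl member: a difference of 1.5 kcal/mol, and the ethyl member lies lower.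

Subtracting the ethyl member's reaction energy from the trifluoromethyl member's gives the energy of a formal exchange: the trifluoromethyl member's reaction forwards, the ethyl member's backwards.

The ethyl member's reaction energy shifts by -0.5 kcal/mol between the gas phase and the conductor-like model of acetonitrile; the trifluoromethyl member's shifts by 0.0 kcal/mol; the difference was +1.0 kcal/mol and becomes +1.5 kcal/mol: a change of 0.5 kcal/mol.

The count for this class covers 123 pairs built from 113 reactions: by size, reaction energies shift by 0.3 kcal/mol in the median and differences change by 0.3 kcal/mol; eight in ten differences change by no more than 0.7 kcal/mol; ranking is possible in the gas phase for 88 pairs: in the conductor-like model of acetonitrile the ranking comes out the same in 78, opposite in none, too close to call in 10; this pair is one of the pairs counted for the class.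

In the case of one more pair from this class, the difference in the gas phase is kept as the estimate in the conductor-like model of acetonitrile, with 0.7 kcal/mol either way covering eight cases out of ten; of the 88 ranked pairs the ranking survives in 78; in this class one reaction energy alone shifts no more than a difference changes: 0.3 kcal/mol against 0.3 kcal/mol in the median; the counts compare one setting with the other and give no verdict on the continuum model.

Held against that rule, this pair's difference changes by 0.5 kcal/mol, within the rule's 0.7 kcal/mol; in the gas phase no lower member can be named, while in the conductor-like model of acetonitrile the ethyl member lies lower.

How often such an estimate holds was counted on some computed cases of the class; for further cases it may hold less often.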